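Here is the problem as it is set. Take the reaction `N[C:7](O)=[O:2].C[CH:9]=[C:4](O)O>>C[CH:9]1[O:2][C:7](N)(O)[C:4]1(O)O`, in which `NC(=O)O` and `CC=C(O)O` join to give one molecule, `CC1OC(N)(O)C1(O)O`. How high is the barrier, and where does the transition state stand between the two sides? The saddle point and the energies are the RGD1 data set's: electronic energies at B3LYP-D3/TZVP in the gas phase, each side as the set optimised it, each molecule on its own. The set assigned the saddle point to this reaction with a trained classifier and reports no path followed from it at a DFT level. Bond orders (Wiberg, IAO basis) and IAO charges are ours, at B3LYP-D3(BJ)/def2-SVP on the set's geometries.

Now the solution. What do the drawn structures tell you? C4-C7 forms and C9-O2 forms, so the product holds a ring of four atoms. C4-C9 drops to a single bond, and so does C7-O2. At the saddle point the four reacting atoms make up a four-membered ring.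

How would you estimate the climb without a computer? The forecaster reasoned that a thermal closure of this kind should be distorted and costly. It reasoned that the two hydroxyl groups on C4 push electron density onto C9, so that the bonds as given would join mismatched ends. The forecaster thought the carbonyl partner a poor one, since it would give up the stabilisation from its amino and hydroxyl groups. On geometry, the forecaster pictured C4-C7 as close to complete, and it expected C9-O2 to be long.

What does the calculation say about the climb? You find a 56.6 kcal/mol barrier above the separate reactants. On that energy, the blind forecast of 74.0 kcal/mol for the barrier came out 17.4 kcal/mol too high. The balance between the two sides is a 6.0 kcal/mol reaction energy. For the way back the same saddle point means a 50.6 kcal/mol reverse barrier above the product.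

And the two new bonds? The optimised saddle point has 1.97 Å for C4-C7 and 2.02 Å for C9-O2 at the transition state. The forecast of 1.65 Å for C4-C7 came out 0.32 Å too short. For the carbon-oxygen contact, the forecast of 2.25 Å for C9-O2 came out 0.23 Å too long. How far have they come in bond order? Here on average the two forming bonds stand at 38% of their change in bond order, and this is an early transition state.

Answer: a barrier of 56.6 kcal/mol above the separate reactants at B3LYP-D3/TZVP; an early transition state. A second calculation, at the more reliable ωB97M-V/def2-TZVP//B3LYP-D3(BJ)/def2-SVP and with each molecule at its lowest located minimum, gives this step a forward barrier of 67.0 kcal/mol.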